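In `[CH:1]#[N+:7][CH2-:5].C[C:8](C1CC1)=[CH2:2]>>C[C@@:8]1(C2CC2)[CH:1]=[N:7][CH2:5][CH2:2]1`, C8 alone among the four reacting carbons bears groups other than hydrogen: a methyl group and a cyclopropyl group. As drawn, from left to right, this step is a 1,3-dipolar cycloaddition of a nitrile ylide to an alkene. The ylide `[CH:1]#[N+:7][CH2-:5]` is a chain of three heavy atoms: carbon, nitrogen, carbon. C1 carries one hydrogen and is drawn with a triple bond to N7. N7 carries the formal positive charge and has no hydrogen. C5 is a methylene end with the formal negative charge, and a single bond joins it to N7. Hydrogen is thus the sole substituent on the carbons of the ylide. The alkene `C[C:8](C1CC1)=[CH2:2]` has a methylene end at C2, joined by the double bond to C8. The methyl group and the cyclopropyl group are both attached at C8, so each has a carbon directly next to that reacting atom. The cyclopropyl group is a three-membered carbon ring, bound to the rest of the alkene through one of its ring carbons. The bonds of that ring stand outside the changes of this step, and no hydrogen moves.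

Two bonds form in the same step. C1-C8 forms between the ylide carbon that bears one hydrogen and the alkene carbon that bears the two groups. C5-C2 forms between the two methylene ends. C8-C2 drops to a single bond. The product `C[C@@:8]1(C2CC2)[CH:1]=[N:7][CH2:5][CH2:2]1` holds a five-membered ring, which runs C8, C1, N7, C5, C2 and back to C8. It carries no formal charges. The carbon-nitrogen bond at C1 is drawn triple in the ylide and double in the product, and C1 keeps its hydrogen. C5 and C2 stand side by side in the ring as methylene groups. C8 is now a quaternary carbon with four different neighbours: the methyl group, the cyclopropyl group, C1 and C2. It is a stereocentre, and the product is drawn with one configuration there.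

A bond's progress is the share made of its change in Wiberg bond order from end to end of the path; the energies, electronic, in the gas phase, at B3LYP-D3(BJ)/def2-SVP, count from the complex of the two partners. 11.9 kcal/mol is the barrier, -62.5 kcal/mol the reaction energy. The saddle point has C1-C8 at 2.42 Å (bond order 0.23) and C5-C2 at 2.44 Å (bond order 0.26). On the mean the two forming bonds have come 25% of their way at the saddle point; the 166 steps of its class computed alike show a median of 23%, eight of ten between 17% and 27%: this step lies inside that span. Cut in two at their median reaction energy, -61.9 kcal/mol, these steps part so: the more downhill half has its saddle points at a median of 22%, the other half at 24%: in this class the bonds have come less far at the saddle points of the more downhill steps; this step is of the more downhill half. Three classes, computed alike and ordered by their median reaction energies, each with that median and, behind it, the median of how far the bonds have come at its saddle points: this step's own class, 166 steps: -61.9 kcal/mol, 23%; 657 steps of the kind a 1,3-dipolar cycloaddition of a diazo compound to an alkene: -23.3 kcal/mol, 34%; 210 steps of the kind a Diels-Alder reaction of an azine with an alkene: -7.0 kcal/mol, 42%. For steps of this kind the more reliable ωB97M-V/def2-TZVP puts the reaction energy about 8 kcal/mol lower than B3LYP-D3(BJ)/def2-SVP does, which would make it about -70 kcal/mol for this step. At ωB97M-V/def2-TZVP the median reaction energy for this step's class would be about -70 kcal/mol in place of -61.9 kcal/mol. At ωB97M-V/def2-TZVP the median reaction energy for the 1,3-dipolar cycloaddition of a diazo compound to an alkene would be about -31 kcal/mol in place of -23.3 kcal/mol. At ωB97M-V/def2-TZVP the median reaction energy for the Diels-Alder reaction of an azine with an alkene would be about -13 kcal/mol in place of -7.0 kcal/mol.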